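At the reactant end of the path every bond is still as drawn on the left of this scheme: `C[C:2]1=[N+:7]([O-:5])CCC1.c1coc([C:4]#[CH:6])c1>>C[C@@:2]12CCC[N:7]1[O:5][C:4](c1ccco1)=[CH:6]2`. As drawn, from left to right, this step is a 1,3-dipolar cycloaddition of a nitrone to an alkyne.

The nitrone `C[C:2]1=[N+:7]([O-:5])CCC1` is a five-membered ring of C2, N7 and three methylene carbons. C2 carries a methyl group and a double bond to N7; N7 carries the positive charge, and O5, bonded to N7, carries the negative one. The alkyne `[CH:6]#[C:4]c1ccco1` has a furan ring on C4 and a hydrogen on C6, and C4 and C6 are the two ends of the triple bond.

Now read across to the right. Two bonds form: C2-C6 and O5-C4. Those two bonds close a new five-membered ring of C2, C6, C4, O5 and N7, which shares C2-N7 with the old ring. C2-N7 drops to a single bond, so C2 ends with four single bonds: to the methyl group, to a methylene carbon, to N7 and to C6. C6-C4 is drawn as a double bond on the right, with the furan ring on C4 and the hydrogen on C6 in their old places. N7 and O5 stay bonded to each other and carry no formal charge on the right.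

The drawing says which bonds change; the path says what that costs and in what order. For the path, energies are given in electronic energy at B3LYP-D3(BJ)/def2-SVP in the gas phase and a barrier is counted from the complex of the two partners, unless something else is named. Where a bond's progress is graded, by bond order is meant the Wiberg bond order in the IAO basis.

Two pairs of atoms are the ones to watch, C2 with C6 and O5 with C4. For those pairs, once 2% of the stretch of the path in which the bonds change lies behind, the electronic energy at B3LYP-D3(BJ)/def2-SVP in the gas phase has come to 12.0 kcal/mol above the complex of the two partners; C2-C6 measures 2.59 Å (bond order 0.06), O5-C4 measures 2.61 Å (0.05).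

Where does the transition state lie on this stretch? The transition state is reached at 37% of the stretch of the path in which the bonds change. How high does it stand? In the calculation it carries a barrier of 19.9 kcal/mol above the complex of the two partners, in electronic energy at B3LYP-D3(BJ)/def2-SVP in the gas phase. The same climb comes out as a barrier of 22.7 kcal/mol above the complex of the two partners, in electronic energy at ωB97M-V/def2-TZVP//B3LYP-D3(BJ)/def2-SVP in the gas phase.

How far have the two forming bonds come at that point? The two forming bonds have made 31% of their change in bond order at the transition state, on average: by that measure (under 40% early, over 60% late) it is early; where it lies on the way, in per cent of the stretch, is another measure.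

Do C2-C6 and O5-C4 change together or one after the other? Along the path O5-C4 lags behind C2-C6. C2-C6 is half changed at 44% of the stretch of the path in which the bonds change, and O5-C4 is half changed at 62% of that stretch. The path has a single stage.

Now C2-C6 and O5-C4 once more: once 75% of the stretch of the path in which the bonds change lies behind, the electronic energy at B3LYP-D3(BJ)/def2-SVP in the gas phase has come to 1.8 kcal/mol below the complex of the two partners; C2-C6 measures 1.63 Å (bond order 0.88), O5-C4 measures 1.80 Å (0.70). At 75% of that stretch the path is not yet at its end: the energy there lies 32.1 kcal/mol above the minimum at the product end of the path. The calculation finds for the step as a whole a reaction energy of -33.9 kcal/mol between the minima at the two ends of the path, in electronic energy at B3LYP-D3(BJ)/def2-SVP in the gas phase.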